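`Cl[C:1]#[N+:6][O-:7].C=CC(=O)[CH:9]=[CH2:2]`

Take the ring of five atoms in which the bonds change: C1, N6 and O7 belong to one molecule, C9 and C2 to one vinyl arm of the ketone `C=CC(=O)[CH:9]=[CH2:2]`. You can read the job off the drawing. C1-C9 forms, O7-C2 forms, C1-N6 drops from a triple to a double bond, and C9-C2 drops to a single bond. The second vinyl arm stands by and appears in the product as drawn. Written out with labels, the chloro member runs `Cl[C:1]#[N+:6][O-:7].C=CC(=O)[CH:9]=[CH2:2]>>C=CC(=O)[C@H:9]1[C:1](Cl)=[N:6][O:7][CH2:2]1`, and the hydrogen member runs `[CH:1]#[N+:6][O-:7].C=CC(=O)[CH:9]=[CH2:2]>>C=CC(=O)[C@@H:9]1[CH:1]=[N:6][O:7][CH2:2]1`.

What has been changed? One group: C1 carries a hydrogen in `[CH:1]#[N+:6][O-:7]` and a chlorine in `[O-:7][N+:6]#[C:1]Cl`. Where does that group sit? Directly on a reacting atom, on C1 itself, the carbon that takes up the new bond to C9. Everything else in the two reactions is identical. Three questions lie open. What happens to the barrier? What happens at the transition state to each of the two new bonds? And where does each step end?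

You need the terms before any energy: what follows is electronic energy at ωB97M-V/def2-TZVP on geometries from B3LYP-D3(BJ)/def2-SVP in the gas phase wherever nothing else is named, with each barrier counted from the separated molecules. Now the barrier. From the hydrogen member to the chloro member the barrier in electronic energy above the separated molecules at ωB97M-V/def2-TZVP//B3LYP-D3(BJ)/def2-SVP in the gas phase goes down by 5.2 kcal/mol, from 12.4 kcal/mol to 7.2 kcal/mol.

Turn to the two transition states. One term for the bonds comes along: by bond order is meant the Wiberg bond order in the IAO basis, at B3LYP-D3(BJ)/def2-SVP. Begin with the new bond at the carbon that carries the group. How long is C1-C9 there? C1-C9 at the transition state of the hydrogen member, 2.24 Å, is shorter than that bond at the transition state of the chloro member, 2.34 Å. And how far has it come? The share of its change in bond order that C1-C9 has made at the transition state of the hydrogen member, 29%, is larger than that at the transition state of the chloro member, 23%.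

Now take the other new bond, O7-C2. What is its length? O7-C2 at the transition state of the hydrogen member, 2.21 Å, is shorter than that bond at the transition state of the chloro member, 2.27 Å. And its progress? The share of its change in bond order that O7-C2 has made at the transition state of the hydrogen member, 30%, and that at the transition state of the chloro member, 25%, are about the same.

How do the two new bonds stand against each other inside each member? At the transition state of the hydrogen member, O7-C2 and C1-C9 are about equally far along, and at the transition state of the chloro member, O7-C2 and C1-C9 are about equally far along. Where on the path do these saddle points lie? The transition state is early in both members.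

Where does each step end? Each closes the ring, to `C=CC(=O)[C@@H]1C=NOC1` and to `C=CC(=O)[C@@H]1CON=C1Cl`. The reaction energy in electronic energy between the separate, relaxed molecules of the two sides at ωB97M-V/def2-TZVP//B3LYP-D3(BJ)/def2-SVP in the gas phase for the chloro member, -57.5 kcal/mol, is lower than that for the hydrogen member, -46.8 kcal/mol.

One further pair of barriers remains for you to look at: the barrier in electronic energy above the separated molecules at B3LYP-D3(BJ)/def2-SVP in the gas phase for the chloro member, 2.4 kcal/mol, is lower than that for the hydrogen member, 8.6 kcal/mol.

Does the C1-C9 distance at the transition state go along with the barrier here?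

In this pair the lower barrier in electronic energy above the separated molecules at ωB97M-V/def2-TZVP//B3LYP-D3(BJ)/def2-SVP in the gas phase goes with the longer C1-C9 distance at the transition state.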